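What has to happen in `CCOC(=O)[C:8](=[O:2])[CH2:1][Si:9](C)(C)C>>CCOC(=O)[C:8]([O:2][Si:9](C)(C)C)=[CH2:1]`, and what can be said of its barrier?

Start with the bonds. Si9-O2 has to form and Si9-C1 has to break; C1-C8 rises to a double bond, and C8-O2 drops to a single bond.

As drawn, from left to right, this step is a 1,3-shift of a silyl group from carbon to oxygen.

Now walk along the reactant from its ester end. It is an ethyl ester, and its carbonyl carbon is bonded to C8. C8 is a ketone carbon: it carries O2 as a doubly bonded oxygen, and its third neighbour is C1. C1 is a methylene carbon with two hydrogens, and its remaining bond goes to Si9. Si9 carries three methyl groups and has C1 as its fourth neighbour, so the silicon belongs to a trimethylsilyl group on carbon. Si9 and O2 share no bond in the reactant, and the chain from one to the other runs through C1 and C8.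

The ester group stands on C8 on both sides of the reaction, and none of its bonds changes. The three methyl groups also stay on Si9, and the silicon has four neighbours on both sides.

What is new in the product is a silicon-oxygen bond and a carbon-carbon double bond. O2 now bears the trimethylsilyl group and links it to C8 by a single bond, and C1 is a methylene end that bears two hydrogens and no silicon.

The geometries come from B3LYP-D3(BJ)/def2-SVP; the barriers, electronic energies in the gas phase, count from the reactant at its lowest located minimum. From M06-2X/def2-TZVP to ωB97M-V/def2-TZVP this step's barrier goes from 35.0 kcal/mol to 34.1 kcal/mol: by -0.9 kcal/mol. Over 83 steps of the class, computed alike, that change has a median of -0.6 kcal/mol; its middle eight tenths run from -0.9 kcal/mol to -0.4 kcal/mol: this step lies at the lower edge of that span. What to allow for on a next step of this class computed alike: 0.3 kcal/mol around the barrier at M06-2X/def2-TZVP with the class's median added, as in eight of ten or more of these steps. On this step itself 35.0 kcal/mol with the median added gives 34.4 kcal/mol, 0.3 kcal/mol from the 34.1 kcal/mol at ωB97M-V/def2-TZVP: within that allowance; without the median added the miss is 0.9 kcal/mol; this step is one of the 83 steps counted.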